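Student: How far along its path does the saddle point of this step lie, and does the step go with the others of its class?

Tutor: Start with the drawing and with what sits on the atoms that react: `C[c:1]1[n:7][cH:10][cH:9][n:8][n:3]1.COC(=O)[CH:2]=[CH2:11]>>COC(=O)[C@@H:2]1[C@H:9]2[CH:10]=[N:7][C@:1](C)([N:3]=[N:8]2)[CH2:11]1`. C1 of the azine carries a methyl group and stands between N3 and N7. C9, the second ring carbon that reacts, carries one hydrogen and stands between N8 and C10, and C10 carries one hydrogen as well. On the alkene, C2 carries the methyl ester group and one hydrogen, and C11 is a bare methylene end. The step drawn here, read from left to right, is a Diels-Alder reaction of an azine with an alkene.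

Now take the molecules one at a time. The azine `C[c:1]1[n:7][cH:10][cH:9][n:8][n:3]1` is a six-membered ring of three nitrogens and three carbons. C1 and C9 are linked through N3 and N8 along one side of that ring, and through N7 and C10 along the other. The alkene `[CH2:11]=[CH:2]C(=O)OC` brings its double bond, C11-C2, with the ester group on C2.

Next, the bonds. Two new bonds form, C1-C11 and C9-C2. The methylene end therefore joins the carbon with the methyl group, and the carbon with the ester group joins C9. C11-C2 drops to a single bond. In the azine ring, C1-N3, N8-C9, C1-N7 and C10-C9 each drop to a single bond. N3-N8 rises to a double bond, and so does N7-C10.

Look at where that leaves the atoms in the product `COC(=O)[C@H:2]1[CH2:11][C@:1]2(C)[N:7]=[CH:10][C@H:9]1[N:8]=[N:3]2`. All three nitrogens are still there. C1 now bears the methyl group, N3, N7 and C11. C9 bears its hydrogen, N8, C10 and C2. These two carbons are the bridgeheads of a bicyclic skeleton, and three bridges of two atoms each run between them: N3 and N8, N7 and C10, and C11 and C2. The ester group stays on C2, now in the bridge that came from the alkene.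

At B3LYP-D3(BJ)/def2-SVP in the gas phase: electronic energies, counted from the complex of the two partners; a bond's progress is the share made of its change in Wiberg bond order between the path's two ends. This step's barrier is 23.0 kcal/mol and its reaction energy -5.0 kcal/mol. The saddle point in numbers: C1-C11 2.06 Å (bond order 0.44) and C9-C2 2.15 Å (bond order 0.38). There the two forming bonds have come 44% of their way on the mean; in its class, 210 steps computed alike, the median is 42% and eight of ten lie between 39% and 44%: this step lies at the upper edge of that span, within a point of its end. Of these steps the half with a reaction energy of -7.0 kcal/mol or under has its saddle points at a median of 41%, the other half at 43%: in this class the bonds have come less far at the saddle points of the more downhill steps; this step is of the less downhill half. Beside two other classes computed alike, from the most downhill on, each with its median reaction energy and the median of how far the bonds have come at its saddle points: 274 steps of the kind a retro-Diels-Alder loss of dinitrogen from a 3,6-dihydropyridazine to a diene: -31.5 kcal/mol, 38%; 434 steps of the kind a 1,3-dipolar cycloaddition of an azide to an alkene: -21.0 kcal/mol, 35%; this step's own class, 210 steps: -7.0 kcal/mol, 42%. In this step's class the bonds have come within 3 points of the class's median in eight of ten or more of the steps: so much to allow for on a next step of the class; less far the more downhill that next step is. For steps of this kind the more reliable ωB97M-V/def2-TZVP puts the reaction energy about 6 kcal/mol lower than B3LYP-D3(BJ)/def2-SVP does, which would make it about -11 kcal/mol for this step. At ωB97M-V/def2-TZVP the median reaction energy for this step's class would be about -13 kcal/mol in place of -7.0 kcal/mol.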